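A: The forecaster thought the ring poorly suited to this step: `c1[c:2](c(OC)cc2c(CC(N)=O)c(Br)n(Cc3ccccc3)c21)[Cl:4].C[S-:1]>>c1(ccccc1)Cn1c(Br)c(CC(=O)N)c2cc(OC)[c:2]([S:1]C)cc12.[Cl-:4]`.

B: As drawn, the step is an attack of an anion on a halogen-bearing aromatic carbon. The bonds to watch are C2-S1, which forms, and C2-Cl4, which breaks. What made the ring look poor?

A: The forecaster reasoned that no nitro, cyano or carbonyl group would be there to hold negative charge. It argued that the indole nitrogen and the methoxy group beside C2 would donate into the ring. The forecaster expected the bromine and the acetamide side chain to offer only slight inductive help.

B: Would an adduct persist?

A: The forecaster expected no persistent anionic adduct. Sulfur should arrive as chloride leaves, in one concerted act.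

B: And how high should that act be?

A: The methanethiolate should be a good but stabilised nucleophile, and it should gain little from attacking an electron-rich arene. The forecaster assumed that the anion would sit in weak contacts with the amide hydrogens, and that these would have to weaken. The forecaster reasoned that this loss and the poor ring would raise the barrier.

B: What about the geometry?

A: The forecaster expected a fairly central transition state. It reasoned that the poor ring would favour substantial loss of chloride as sulfur bonds. Both changing bonds should be similarly advanced.

B: What does the calculation rest on?

A: The source of both geometries and energies is a neural network potential named OrbMol v2. The zero is the two partners' complex, in gas-phase free energy (Grimme's treatment of low modes, at 298 K and 1 atm).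

B: How high is the step, then?

A: The step has a barrier that comes to 19.4 kcal/mol. The blind guess of 34.0 kcal/mol for the barrier lies 14.6 kcal/mol over the calculated value. The start is one located arrangement of the partners, in one conformer, which need not be the lowest.

B: And the energy of reaction?

A: The step carries a -37.3 kcal/mol reaction energy from one end of the path to the other, where the products remain together as one complex.

B: Take the new bond, C2-S1.

A: The charges and the Wiberg bond orders come from GFN2-xTB. The saddle point has C2-S1 at 2.29 Å at the saddle. The forecast of 2.15 Å for C2-S1 is 0.14 Å shorter than the calculated value. That structure carries a C2-S1 bond order of 0.42. The product has C2-S1 of length 1.76 Å at the path's product end.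

B: And the bond to chlorine, C2-Cl4?

A: The reactant has C2-Cl4 at 1.73 Å at the reactant end of the path. The saddle point carries a C2-Cl4 bond order of 0.90 at the saddle, beside C2-Cl4 of length 1.80 Å at the saddle. The forecast of 2.20 Å for C2-Cl4 is 0.40 Å longer than the calculated value. The saddle is earlier and the two bonds less evenly advanced than forecast, with C2-S1 formation ahead of C2-Cl4 cleavage. The potential imitates ωB97M-V in def2-TZVPD. A correction fitted to DFT on related steps lowered the energy of the saddle point by three tenths of a kcal/mol.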